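In `C[C:8](=[S:7])[O:3][c:1]1cccc(F)c1>>C[C:8]([S:7][c:1]1cccc(F)c1)=[O:3]`, two bonds are at stake: C1-S7 forms and C1-O3 breaks. As drawn, from left to right, this step is a 1,3 shift of an aryl group from oxygen to sulfur in O-aryl thiono compounds. C8 stays bonded to O3 and to S7 on both sides of the arrow, and what changes there is the drawn order: O3-C8 rises to a double bond and C8-S7 drops to a single bond. The fluorine stands on the benzene ring, meta to C1, and the methyl group stands on C8; neither takes part in a drawn bond change.

The saddle point and the minima on both sides were optimised at B3LYP-D3(BJ)/def2-SVP, and every other level discussed here is a single point on those structures. How high is the barrier for carrying the aryl group from O3 to S7? How far does that figure differ from level to level, and how far does the reaction energy differ? Both questions belong to the calculation.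

The level is B3LYP-D3(BJ)/def2-SVP in the gas phase, the energies are given in electronic energy and a barrier is counted from the reactant at its lowest located minimum, unless something else is named. The calculation assigns the step a barrier of 41.4 kcal/mol above the reactant at its lowest located minimum, in electronic energy at B3LYP-D3(BJ)/def2-SVP in the gas phase. Its two ends give a reaction energy of -11.0 kcal/mol between the reactant and the product, each at its lowest located minimum, in electronic energy at B3LYP-D3(BJ)/def2-SVP in the gas phase.

The first single point is B3LYP/6-31G(d), whose name opens as the name of the geometry's level does. There the step carries a barrier of 41.4 kcal/mol above the reactant at its lowest located minimum, in electronic energy at B3LYP/6-31G(d)//B3LYP-D3(BJ)/def2-SVP in the gas phase. Its two ends give a reaction energy of -9.9 kcal/mol between the reactant and the product, each at its lowest located minimum, in electronic energy at B3LYP/6-31G(d)//B3LYP-D3(BJ)/def2-SVP in the gas phase. Set against B3LYP-D3(BJ)/def2-SVP, B3LYP/6-31G(d)//B3LYP-D3(BJ)/def2-SVP moves the barrier, counted from the reactant at its lowest located minimum, by 0.0 kcal/mol: the two values count as about the same; both barriers are in electronic energy in the gas phase.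

Next in line is PBE0-D3(BJ)/def2-TZVP. Here the step has a barrier of 40.2 kcal/mol above the reactant at its lowest located minimum, in electronic energy at PBE0-D3(BJ)/def2-TZVP//B3LYP-D3(BJ)/def2-SVP in the gas phase. For its two ends the calculation gives a reaction energy of -13.3 kcal/mol between the reactant and the product, each at its lowest located minimum, in electronic energy at PBE0-D3(BJ)/def2-TZVP//B3LYP-D3(BJ)/def2-SVP in the gas phase. Set against B3LYP-D3(BJ)/def2-SVP, PBE0-D3(BJ)/def2-TZVP//B3LYP-D3(BJ)/def2-SVP lowers the barrier, counted from the reactant at its lowest located minimum, by 1.2 kcal/mol; both barriers are in electronic energy in the gas phase.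

The last two levels share one basis set and differ in the functional. The first of the pair assigns the step a barrier of 45.4 kcal/mol above the reactant at its lowest located minimum, in electronic energy at M06-2X/6-311+G(d,p)//B3LYP-D3(BJ)/def2-SVP in the gas phase. Its two ends give a reaction energy of -10.8 kcal/mol between the reactant and the product, each at its lowest located minimum, in electronic energy at M06-2X/6-311+G(d,p)//B3LYP-D3(BJ)/def2-SVP in the gas phase. Set against B3LYP-D3(BJ)/def2-SVP, M06-2X/6-311+G(d,p)//B3LYP-D3(BJ)/def2-SVP raises the barrier, counted from the reactant at its lowest located minimum, by 4.0 kcal/mol; both barriers are in electronic energy in the gas phase. The second of the pair assigns the step a barrier of 43.3 kcal/mol above the reactant at its lowest located minimum, in electronic energy at ωB97X-D/6-311+G(d,p)//B3LYP-D3(BJ)/def2-SVP in the gas phase. For its two ends the calculation gives a reaction energy of -12.1 kcal/mol between the reactant and the product, each at its lowest located minimum, in electronic energy at ωB97X-D/6-311+G(d,p)//B3LYP-D3(BJ)/def2-SVP in the gas phase. Set against B3LYP-D3(BJ)/def2-SVP, ωB97X-D/6-311+G(d,p)//B3LYP-D3(BJ)/def2-SVP raises the barrier, counted from the reactant at its lowest located minimum, by 1.9 kcal/mol; both barriers are in electronic energy in the gas phase.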